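Which bonds have to be made and broken, atom by atom, in `C[C@@H:6]1[N:7]=[N:1][CH2:8][CH:3]=[C:4]1C1CC1>>C/[CH:6]=[C:4](/C1CC1)[CH:3]=[CH2:8].[N:7]#[N:1]`?

As drawn, from left to right, this step is a retro-Diels-Alder loss of dinitrogen from a 3,6-dihydropyridazine to a diene.

C6-N7 breaks. C8-N1 breaks. C6-C4 rises to a double bond. C3-C8 rises to a double bond. C4-C3 drops to a single bond. N1-N7, drawn double on the left, rises to a triple bond on the right. No pair of atoms is joined on the right that was unbonded on the left.

What are the molecules on each side? The left side holds one molecule, `C[C@@H]1N=NCC=C1C1CC1`: a six-membered ring with two adjacent nitrogens joined by a double bond, one carbon-carbon double bond in the ring, and a cyclopropyl group as a ring substituent. The right side holds two molecules: the open-chain diene `C=C/C(=C\C)C1CC1` and dinitrogen, `N#N`.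

What sits at the reacting atoms? C6 carries a methyl group and one hydrogen, and is drawn as a stereocentre on the left. C8 is a methylene carbon. C4 carries the cyclopropyl group and no hydrogen. C3 carries one hydrogen. On the right, the chain of the diene runs from C6 through C4 and C3 to C8, and the methyl group and the cyclopropyl group are drawn on opposite sides of C6-C4.

All energies are electronic energies in the gas phase; both levels are run on one set of geometries, from B3LYP-D3(BJ)/def2-SVP; each reaction energy is taken between the separate, relaxed molecules of the two sides.

The reaction energy of this step is -30.0 kcal/mol at B3LYP-D3(BJ)/def2-SVP, -34.4 kcal/mol at ωB97M-V/def2-TZVP: a shift of -4.4 kcal/mol.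

In this class, with 345 steps counted, the median shift is -5.0 kcal/mol and eight of ten fall between -6.5 kcal/mol and -3.4 kcal/mol; among those counted, this step lies inside that span.

On a further step of the class, the reaction energy at ωB97M-V/def2-TZVP is estimated as the one at B3LYP-D3(BJ)/def2-SVP less 5.0 kcal/mol, allowing 1.6 kcal/mol, that span's farthest reach from its median; what the margin covers is the shift's spread among the counted steps, not the error of either level.

This step by the rule: -30.0 kcal/mol less 5.0 kcal/mol comes to -35.0 kcal/mol; the calculation at ωB97M-V/def2-TZVP has -34.4 kcal/mol, 0.6 kcal/mol away, inside the margin.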